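The ring in which the bonds change in `C=C[C:8]#[N+:3][O-:7].CN(C)C(=O)[C:5]#[N:4]>>C=C[c:8]1[n:3][o:7][c:5](C(=O)N(C)C)[n:4]1` has five atoms at the saddle point: C8, N3 and O7 of one molecule, C5 and N4 of the other. As drawn, from left to right, this step is a 1,3-dipolar cycloaddition of a nitrile oxide to a nitrile.

What does each molecule bring? The nitrile oxide `C=C[C:8]#[N+:3][O-:7]` brings a chain of three atoms: C8 is triple-bonded to N3, and N3, with a formal positive charge, is single-bonded to O7, which has a formal negative charge. Beyond this chain, C8 bears a vinyl group. The nitrile `CN(C)C(=O)[C:5]#[N:4]` brings two atoms, C5 triple-bonded to N4, and C5 also bears the carbonyl carbon of a dimethylamide group.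

Which bonds change? Two bonds form, C8-N4 and O7-C5. As drawn, C8-N3 is a triple bond in the nitrile oxide and a double bond in the product's ring, and N4-C5 is a triple bond in the nitrile and a double bond in that ring.

What is new in the product? The product `C=C[c:8]1[n:3][o:7][c:5](C(=O)N(C)C)[n:4]1` has a five-membered ring of two carbons, two nitrogens and one oxygen, and it carries no formal charges. In this ring, C8 bears the vinyl group and C5 bears the dimethylamide group.

The two barriers told here count from the separated molecules; in this class two molecules meet at the saddle point; all at B3LYP-D3(BJ)/def2-SVP, geometries and harmonic frequencies too, as ideal gases at 298.15 K and 1 atm each. To the electronic barrier are added the changes in zero-point energy and thermal enthalpy and the entropy term, which is minus the temperature times the change in entropy. This step's barrier: 6.9 kcal/mol in electronic energy, 20.1 kcal/mol in free energy; the correction is +13.2 kcal/mol. Taken alone the entropy term amounts to +13.0 kcal/mol; joining two freely moving molecules into one unit at the saddle point trades translation and rotation for vibration. The class is counted over 66 steps: their median correction is +12.6 kcal/mol, and four in five of them fall between +11.7 kcal/mol and +13.6 kcal/mol; the step told here lies inside that range. With only the electronic barrier of a further step in hand: add 12.6 kcal/mol, keep 1.0 kcal/mol as margin; at least four of five counted steps lay inside. Here: 19.5 kcal/mol by the sum, 20.1 kcal/mol by the calculation: 0.6 kcal/mol apart, inside the margin.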